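`CC(C)[C@H:6]([CH:7]=[CH2:5])[S:1][C:9]#[N:4]`

We begin with the ring of six atoms in which the bonds change, S1, C9, N4, C5, C7 and C6, and we write the step on the board: `CC(C)[C@H:6]([CH:7]=[CH2:5])[S:1][C:9]#[N:4]>>CC(C)/[CH:6]=[CH:7]/[CH2:5][N:4]=[C:9]=[S:1]`. The step drawn here, read from left to right, is a [3,3]-sigmatropic rearrangement of an allylic cyanate or thiocyanate to an isocyanate or isothiocyanate.

Let us walk round that ring on the left-hand structure. C6 carries the isopropyl group, S1 and C7, and C7 is double-bonded to the methylene end C5. S1 is bonded to C9, and C9 ends in N4 through a triple bond. So the nitrogen end of the cyano group and the methylene end are the two atoms that the step has to join. On the right-hand structure, N4-C5 forms and S1-C6 breaks. Around them, C9-S1 rises to a double bond, C6-C7 rises to a double bond and C7-C5 drops to a single bond, while N4-C9, drawn triple on the left, is drawn double on the right. The isopropyl group stays on C6, and the new double bond is drawn trans.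

We have one saddle point here, and several numbers can be quoted for it. How high does it stand above the reactant? How far does that figure move when we keep the structures and change the level? What does a continuum solvent do to it? And where does the step end?

We need a convention on the board: what follows is electronic energy at ωB97M-V/def2-TZVP on geometries from B3LYP-D3(BJ)/def2-SVP in the gas phase, with each barrier counted from the reactant at its lowest located minimum, wherever nothing else is named. On that footing, the calculation gives a barrier of 24.9 kcal/mol above the reactant at its lowest located minimum, in electronic energy at ωB97M-V/def2-TZVP//B3LYP-D3(BJ)/def2-SVP in the gas phase.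

Now we hold the structures still and change only the level. Side by side, one set of structures, the saddle point and the minima on both sides as optimised at B3LYP-D3(BJ)/def2-SVP, gives a barrier in electronic energy above the reactant at its lowest located minimum in the gas phase of 16.6 kcal/mol at B3LYP-D3(BJ)/def2-SVP, 23.6 kcal/mol at M06-2X/6-311+G(d,p), 23.0 kcal/mol at M06-2X/6-31G(d), 20.3 kcal/mol at PBE0-D3(BJ)/def2-TZVP and 24.9 kcal/mol at ωB97M-V/def2-TZVP. Each of these can be read against the level that made the geometries. Taking them in turn, in electronic energy in the gas phase, the change from B3LYP-D3(BJ)/def2-SVP to M06-2X/6-311+G(d,p)//B3LYP-D3(BJ)/def2-SVP raises the barrier, counted from the reactant at its lowest located minimum, by 7.0 kcal/mol. Next, in electronic energy in the gas phase, the change from B3LYP-D3(BJ)/def2-SVP to M06-2X/6-31G(d)//B3LYP-D3(BJ)/def2-SVP raises the barrier, counted from the reactant at its lowest located minimum, by 6.4 kcal/mol. And in electronic energy in the gas phase, the change from B3LYP-D3(BJ)/def2-SVP to PBE0-D3(BJ)/def2-TZVP//B3LYP-D3(BJ)/def2-SVP raises the barrier, counted from the reactant at its lowest located minimum, by 3.7 kcal/mol.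

Last we bring in the medium, with two solvents, each in two continuum models. For the first solvent, going from the gas phase to a conductor-like polarizable continuum model of acetonitrile at B3LYP-D3(BJ)/def2-SVP, in electronic energy, moves the barrier, counted from the reactant at its lowest located minimum, by 0.8 kcal/mol: the two values count as about the same. With its other model, going from the gas phase to the SMD (solvation model based on density) continuum model of acetonitrile at B3LYP-D3(BJ)/def2-SVP, in electronic energy, lowers the barrier, counted from the reactant at its lowest located minimum, by 2.0 kcal/mol. Then the second solvent: going from the gas phase to a conductor-like polarizable continuum model of toluene at B3LYP-D3(BJ)/def2-SVP, in electronic energy, moves the barrier, counted from the reactant at its lowest located minimum, by 0.4 kcal/mol: the two values count as about the same. And going from the gas phase to the SMD (solvation model based on density) continuum model of toluene at B3LYP-D3(BJ)/def2-SVP, in electronic energy, lowers the barrier, counted from the reactant at its lowest located minimum, by 1.6 kcal/mol.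

We come to where the step leads. The step has a -4.6 kcal/mol reaction energy between the minima at the two ends of the path, in electronic energy at ωB97M-V/def2-TZVP//B3LYP-D3(BJ)/def2-SVP in the gas phase. The same step shows a -12.3 kcal/mol reaction energy between the minima at the two ends of the path, in electronic energy at B3LYP-D3(BJ)/def2-SVP in the gas phase.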